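A: Take `C[c:2]1[n:10][n:1][c:8]([n:4][n:7]1)-c1ccc(C(=O)Nc2nc3cccc(OCCC)c3c(n2)N)cc1.[CH:5]1=[CH:6]CC1>>n1c2cccc(c2c(nc1NC(c1ccc([C@@:8]23[N:4]=[N:7][C@:2]([C@H:6]4CC[C@@H:5]24)(C)[N:10]=[N:1]3)cc1)=O)N)OCCC`. The forecaster reasoned that the tetrazine ring would offer a very low-lying acceptor orbital with large weight on its ring carbons C2 and C8. The forecaster was shown the structures, the changing bonds, the method and what was asked, and no number.

B: Let me read the drawings. In the substrate, C8 bears the aryl ring and C2 bears the methyl group, and the nitrogens N1, N10, N7 and N4 complete the six-membered ring. The cyclobutene brings the double bond between C5 and C6. In the product, C8-C5 and C2-C6 are new single bonds, C5-C6 is a single bond, and N1-N10 and N7-N4 are double bonds. What about the cyclobutene?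

A: The forecaster expected a raised donor orbital there.

B: And the substituents on the tetrazine ring?

A: The forecaster thought the methyl group would deactivate the ring a little. It expected the aryl ring with its para amide to activate the ring mildly.

B: Did that give a height?

A: The forecaster inferred one value for the barrier from these effects.

B: And the two carbons of the ring, do they differ?

A: The forecaster reasoned that C8 would lose the conjugation of its aryl ring on pyramidalizing. It thought C2 would pyramidalize more easily under its small methyl group. It reasoned that the aryl group could stabilize density developing at the slower end. The forecaster expected only a slight difference between the two ends. It guessed one length for each forming bond, with C2-C6 a little shorter than C8-C5.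

B: Then to the calculation. What class of step is this?

A: As drawn, the step is a cycloaddition of an alkene to a tetrazine, as far as the bicycle that still holds nitrogen.

B: What stands behind the numbers?

A: Geometries and energies were taken from the neural network potential OrbMol v2. The potential was trained to match ωB97M-V with def2-TZVPD. A small network taught on like steps at the potential's target DFT level corrected geometries and energies alike. Gas-phase electronic energy is meant, counted from the complex of the two partners.

B: How large is the barrier?

A: The computation gives a 14.7 kcal/mol barrier. The blind forecast of 18.0 kcal/mol for the barrier lay 3.3 kcal/mol too high. One arrangement and conformer of the partners was followed, and a lower one may exist.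

B: And the energy of the whole step?

A: The step comes with a -23.3 kcal/mol reaction energy, from start to end of the path.

B: Now the bonds of the ring and of the alkene at the transition state.

A: Bond orders (Wiberg) and charges are those of GFN2-xTB. Around the aryl-bearing carbon, the saddle point has C8-N1 with a bond order of 1.23 in the transition state and C8-N4 with a bond order of 1.24. Around the methyl-bearing carbon, it has N10-C2 with a bond order of 1.23 and C2-N7 with a bond order of 1.23. The two nitrogen pairs show N1-N10 with a bond order of 1.54 and N7-N4 with a bond order of 1.54. The alkene carbons carry C5-C6 with a bond order of 1.52.

B: What do the new bonds look like in the product?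

A: The optimised product has C8-C5 measuring 1.55 Å at the product end and a C2-C6 distance of 1.54 Å in the path's last minimum.

B: And C8-C5 at the saddle?

A: There the computation finds C8-C5 with a bond order of 0.27 in the transition structure and a C8-C5 distance of 2.18 Å at the saddle point. The forecast of 2.27 Å for C8-C5 turned out 0.09 Å too long.

B: What about C2-C6?

A: The same structure shows C2-C6 with a bond order of 0.32 and a C2-C6 distance of 2.11 Å in the transition structure. The guess of 2.21 Å for C2-C6 turned out 0.10 Å too long.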